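A: `N#[C:2][CH:8](C[C:1](O)=[O:9])[OH:5]>>N#[C:2][C:1](O)(C[CH:8]=[O:5])[OH:9]`. Which charge does the cyano carbon C2 carry while it sits between C8 and C1?

B: Describe the two structures around the cyano group.

A: The reactant `N#[C:2][CH:8](C[C:1](O)=[O:9])[OH:5]` is a chain with a carboxylic acid group at C1, a methylene link, and C8, which bears the cyano group and the hydroxyl group. In the product `N#[C:2][C:1](O)(C[CH:8]=[O:5])[OH:9]` the cyano group stands on C1 beside two hydroxyl groups, and C8 is an aldehyde carbon. C1-C2 forms and O9-H5 forms; C8-C2 breaks and O5-H5 breaks. The reacting atoms form a ring of six atoms at the transition state.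

B: Give the charges on those six atoms.

A: Reactant end of the path, transition state, product end: in that order, the named atoms' IAO charges, at B3LYP-D3(BJ)/def2-SVP, in e: C2 0.10, -0.28, 0.07; C8 0.09, 0.26, 0.27; O5 -0.52, -0.41, -0.37; H5 0.35, 0.36, 0.35; O9 -0.45, -0.41, -0.53; C1 0.53, 0.57, 0.41.

B: C2 is the carbon of the cyano group, the atom that leaves C8 and arrives at C1.

A: In the calculation, C2 is more negative at the transition state than at either end of the path: by 0.38 e than at the reactant end, by 0.35 e than at the product end.

B: C8 is the carbon that C2 leaves, and it also holds the hydroxyl oxygen O5.

A: By the computed charges, among the named atoms C8 has become more positive by 0.17 e on the way to the transition state, more than any other. Over the whole ring of reacting atoms, taken together, the named atoms bear more charge, whatever its sign, at the transition state than at either end of the path.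

B: Now the bonds, with the hydrogen H5 between O5 and O9 in mind.

A: Reactant end of the path, transition state, product end: in that order, the Wiberg orders (IAO basis, at B3LYP-D3(BJ)/def2-SVP) of the bonds that change: C1-C2 0.00, 0.22, 0.95; O9-H5 0.06, 0.61, 0.79; C8-C2 1.00, 0.25, 0.00; O5-H5 0.80, 0.23, 0.06; C8-O5 1.00, 1.66, 1.90; C1-O9 1.75, 1.34, 0.98.

B: Which motion does the hydroxyl bond O5-H5 contribute at the saddle point?

A: O5-H5 is the bond of the hydroxyl group on C8. The frequency analysis shows that the transition state has a single imaginary frequency of 448i cm-1; of the stretching of the four forming and breaking bonds in that mode O5-H5 makes up the largest share, 39%. C8 is no end of that bond; it sits next to it, joined to O5. C2 lies one atom further away, attached to C8 in the reactant.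

B: The climb for the passage of the cyano group remains.

A: For this step the calculation gives a barrier of 60.6 kcal/mol in electronic energy above the minimum at the reactant end of the path at ωB97M-V/def2-TZVP//B3LYP-D3(BJ)/def2-SVP in the gas phase.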